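Where does the change sit? In `[CH2:6]=[CH:1][C:8](=[CH2:5])F` a fluorine stands on C8, and in `[CH2:6]=[CH:1][C:8](=[CH2:5])Cl` a chlorine stands on that same carbon. C8 is an inner atom of the four-carbon chain, bonded to C1 and to the end carbon C5, while C6 is the other end of the chain. The partner in both reactions is `[CH2:3]=[CH:2]C(=O)OCC#N`, with its ester group on C2 and a bare methylene end at C3.

Which bonds must change? C6-C3 and C5-C2 form, and a ring of six atoms closes. C1-C8 rises to a double bond. C6-C1, C8-C5 and C3-C2 each drop to a single bond. The halogen thus stands on an atom that forms no new bond to the partner, right beside C5, which does.

What should the swap do to the barrier? The forecaster reasoned that donation from the halogen's lone pairs would be largely wasted with C3 going to the remote end C6. It argued that fluorine would withdraw electrons through the bond far more strongly than chlorine. It reasoned that the more polarizable chlorine should accommodate partial positive character near C8 better than fluorine. The forecaster expected the chloro member to have the lower barrier, and it guessed a size for the gap.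

Barriers are counted from the separated molecules; unless something else is named they are given in electronic energy, in the gas phase, at ωB97M-V/def2-TZVP//B3LYP-D3(BJ)/def2-SVP. The blind forecast that the chloro member would have the lower barrier holds: the barrier in electronic energy above the separated molecules at ωB97M-V/def2-TZVP//B3LYP-D3(BJ)/def2-SVP in the gas phase for the fluoro member, 17.3 kcal/mol, is higher than that for the chloro member, 16.0 kcal/mol. As for the size of the gap, the blind forecast of 1.2 kcal/mol for the gap by which the chloro member would lie below the other, both barriers taken in electronic energy above the separated molecules at ωB97M-V/def2-TZVP//B3LYP-D3(BJ)/def2-SVP in the gas phase, came out 0.1 kcal/mol too small, which counts as a hit. In the calculation, the barrier in electronic energy above the separated molecules at ωB97M-V/def2-TZVP//B3LYP-D3(BJ)/def2-SVP in the gas phase of the fluoro member lies 1.3 kcal/mol above that of the chloro member.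

How far has each forming bond come? The charges are IAO charges and the bond orders are of Wiberg's kind, in the IAO basis, at B3LYP-D3(BJ)/def2-SVP. Next to the halogen stands C5, whose new bond goes to C2, and the other new bond joins C6 to C3. C5-C2 at the transition state of the fluoro member, 2.48 Å, is longer than C6-C3, 2.07 Å, and C5-C2 at the transition state of the chloro member, 2.45 Å, is longer than C6-C3, 2.10 Å. At the transition state of the fluoro member, C5-C2 is less advanced than C6-C3. The two members are about the same in the C5-C2 distance, the charge on C6, the charge on C3 and the charge on C2, all at the transition state. One atom remains, C5, where the charge on C5 at the transition state of the fluoro member, -0.30 e, is more negative than that at the transition state of the chloro member, -0.26 e. Along the path, the transition state is early in both members.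

Where does the step end? The fluoro member arrives at `N#CCOC(=O)[C@@H]1CCC=C(F)C1` and the chloro member at `N#CCOC(=O)[C@@H]1CCC=C(Cl)C1`, each with the halogen on a ring double bond. The reaction energy in electronic energy between the separate, relaxed molecules of the two sides at ωB97M-V/def2-TZVP//B3LYP-D3(BJ)/def2-SVP in the gas phase for the chloro member, -47.9 kcal/mol, and that for the fluoro member, -47.3 kcal/mol, are about the same.

One pair of barriers remains. The fluoro member has a barrier of 10.5 kcal/mol in electronic energy above the separated molecules at B3LYP-D3(BJ)/def2-SVP in the gas phase for the fluoro member, and the chloro member has a barrier of 9.5 kcal/mol in electronic energy above the separated molecules at B3LYP-D3(BJ)/def2-SVP in the gas phase for the chloro member.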